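Study notes on this step, structures as drawn first: `Br[C:2]#[N+:6][O-:9].C/[CH:3]=[CH:5]/c1ccc(C(F)(F)F)cc1>>C[C@@H:3]1[C:2](Br)=[N:6][O:9][C@H:5]1c1ccc(C(F)(F)F)cc1`. On the left, C2 carries the bromine and is bound to N6, which in turn carries O9; N6 has the formal plus charge and O9 the formal minus. In the alkene, C3 carries a methyl group and C5 a benzene ring, with a trifluoromethyl group para to C5. Two new bonds have to form: C2-C3 and O9-C5. C3-C5 drops to a single bond, and C2-N6 is drawn triple on the left and double on the right. In the product, C2, C3, C5, O9 and N6 make a five-membered ring. The bromine stays on C2, the methyl group on C3 and the benzene ring on C5, and the formal charges are gone.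

As drawn, from left to right, this step is a 1,3-dipolar cycloaddition of a nitrile oxide to an alkene.

The saddle point and the minima on both sides were optimised at B3LYP-D3(BJ)/def2-SVP in the gas phase. Every other level below is a single point on those geometries. How high is the barrier at the geometry's own level? How far does that number differ from level to level, and what reaction energy goes with each?

Energies are given in electronic energy at B3LYP-D3(BJ)/def2-SVP in the gas phase and a barrier is counted from the separated molecules, unless something else is named. My reference pair starts with the saddle point: the step has a 4.7 kcal/mol barrier in electronic energy above the separated molecules at B3LYP-D3(BJ)/def2-SVP in the gas phase. Across the whole step stands a reaction energy of -47.8 kcal/mol in electronic energy between the separate, relaxed molecules of the two sides at B3LYP-D3(BJ)/def2-SVP in the gas phase.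

Now the basis set swapped, with the rest of the level's name kept: on the same geometries the step has a 6.4 kcal/mol barrier in electronic energy above the separated molecules at B3LYP-D3(BJ)/def2-TZVP//B3LYP-D3(BJ)/def2-SVP in the gas phase. Next to it I note a reaction energy of -44.7 kcal/mol in electronic energy between the separate, relaxed molecules of the two sides at B3LYP-D3(BJ)/def2-TZVP//B3LYP-D3(BJ)/def2-SVP in the gas phase. In electronic energy in the gas phase, the change from B3LYP-D3(BJ)/def2-SVP to B3LYP-D3(BJ)/def2-TZVP//B3LYP-D3(BJ)/def2-SVP raises the barrier, counted from the separated molecules, by 1.7 kcal/mol.

Then B3LYP/6-31G(d): the step has a 10.5 kcal/mol barrier in electronic energy above the separated molecules at B3LYP/6-31G(d)//B3LYP-D3(BJ)/def2-SVP in the gas phase. For the two sides, I write down a reaction energy of -46.0 kcal/mol in electronic energy between the separate, relaxed molecules of the two sides at B3LYP/6-31G(d)//B3LYP-D3(BJ)/def2-SVP in the gas phase. In electronic energy in the gas phase, the change from B3LYP-D3(BJ)/def2-SVP to B3LYP/6-31G(d)//B3LYP-D3(BJ)/def2-SVP raises the barrier, counted from the separated molecules, by 5.8 kcal/mol.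

On to the other functional, basis sets in the same pairing. With M06-2X/6-31G(d), the calculation yields a 9.2 kcal/mol barrier in electronic energy above the separated molecules at M06-2X/6-31G(d)//B3LYP-D3(BJ)/def2-SVP in the gas phase. Its entry for the two sides is a reaction energy of -60.0 kcal/mol in electronic energy between the separate, relaxed molecules of the two sides at M06-2X/6-31G(d)//B3LYP-D3(BJ)/def2-SVP in the gas phase. In electronic energy in the gas phase, the change from B3LYP-D3(BJ)/def2-SVP to M06-2X/6-31G(d)//B3LYP-D3(BJ)/def2-SVP raises the barrier, counted from the separated molecules, by 4.5 kcal/mol.

Last entry, M06-2X/def2-TZVP: here the step has a 13.0 kcal/mol barrier in electronic energy above the separated molecules at M06-2X/def2-TZVP//B3LYP-D3(BJ)/def2-SVP in the gas phase. Beside that goes a reaction energy of -51.7 kcal/mol in electronic energy between the separate, relaxed molecules of the two sides at M06-2X/def2-TZVP//B3LYP-D3(BJ)/def2-SVP in the gas phase. In electronic energy in the gas phase, the change from B3LYP-D3(BJ)/def2-SVP to M06-2X/def2-TZVP//B3LYP-D3(BJ)/def2-SVP raises the barrier, counted from the separated molecules, by 8.3 kcal/mol.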